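`C[C:8](=[CH2:9])[C-:4](c1cccnc1)[N+:7](C)=[CH2:2]>>C[C:8]1=[C:4](c2cccnc2)[N:7](C)[CH2:2][CH2:9]1`

`CCC[C-:4]([C:8](C)=[CH2:9])[N+:7](C)=[CH2:2]>>CCC[C:4]1=[C:8](C)[CH2:9][CH2:2][N:7]1C`

The two reactions shown share their class: either one, taken from left to right as drawn, is a 1,5-electrocyclisation of a C-vinyl azomethine ylide.

One group is all that separates the two: the 3-pyridyl member has a 3-pyridyl ring on C4, and the propyl member has a straight propyl chain there. On the left-hand side of each member stands an open-chain molecule with two formal charges, plus on N7 and minus on C4. N7 is double-bonded to the methylene carbon C2 and singly bonded to C4. C4 is singly bonded to C8, and C8 is double-bonded to the methylene end C9. The right-hand side of each member is a five-membered ring with one nitrogen atom and no formal charges. Both members make the same changes. C2-C9 forms, a new bond that closes the ring. C4-C8 rises to a double bond. N7-C2 drops to a single bond, and C8-C9 drops to a single bond. The charges on N7 and C4 are gone. C2 and C9, the two ends of the new bond, are not bonded to C4. The changed group sits directly on C4, an atom whose bond changes, on both sides. On the right-hand side, that makes it a substituent on the ring, at the carbon of the C4-C8 double bond that is bonded to N7.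

A difference of 1.0 kcal/mol or less is too close to call; above that, the lower reaction energy is the more negative or less positive one; a reaction energy is, for both members, the difference between the reactant and the product, each at its lowest located minimum, left-hand side subtracted from right-hand side; reactants and products keep the structures optimised at B3LYP-D3(BJ)/def2-SVP, at whichever level their energy is computed; what is compared throughout is the electronic reaction energy in the gas phase.

The reaction energies at M06-2X/def2-TZVP are -46.6 kcal/mol (the 3-pyridyl member) and -48.1 kcal/mol (the propyl member); the propyl member's reaction energy is the lower of the two, by 1.5 kcal/mol.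

Taken at ωB97M-V/def2-TZVP, the reaction energy is -50.6 kcal/mol in the 3-pyridyl member's case and -51.8 kcal/mol in the propyl member's; the difference comes to 1.2 kcal/mol, and the lower value belongs to the propyl member.

The difference, the propyl member's reaction energy less the 3-pyridyl member's, is what a formal exchange would cost or give: the propyl member's reaction forwards together with the 3-pyridyl member's backwards.

The shifts from M06-2X/def2-TZVP to ωB97M-V/def2-TZVP are -4.0 kcal/mol (the 3-pyridyl member) and -3.7 kcal/mol (the propyl member); the difference between the two changes by 0.3 kcal/mol, from -1.5 kcal/mol to -1.2 kcal/mol.

For this class the count runs over 154 pairs, which draw on 112 reactions: the median shift of a reaction energy is 3.7 kcal/mol in size, the median change of a difference 0.3 kcal/mol; eight in ten differences change by 0.7 kcal/mol or less; ranking is possible at M06-2X/def2-TZVP for 125 pairs: at ωB97M-V/def2-TZVP the ranking comes out the same in 117, opposite in none, too close to call in 8; this pair was itself counted for the class.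

For one more pair from the class, take the difference at ωB97M-V/def2-TZVP to be its value at M06-2X/def2-TZVP: within 0.7 kcal/mol of that value eight times out of ten; the ranking is kept in 117 of 125 ranked pairs; a difference changes by 0.3 kcal/mol in the median, a reaction energy on its own shifts by 3.7 kcal/mol: at least twice as much; the accuracy of either level is not what these counts test.

Held against that rule, this pair's difference changes by 0.3 kcal/mol, within the rule's 0.7 kcal/mol; and the propyl member keeps the lower reaction energy from M06-2X/def2-TZVP to ωB97M-V/def2-TZVP.

How often such an estimate holds was counted on some computed cases of the class; for further cases it may hold less often.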